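Student: How does this diene rearrange into itself, and where along the way does the energy peak?

Start with what is drawn. The reactant `OC[C:4]([CH2:1][CH2:3][CH:8]=[CH2:5])=[CH2:2]` is a chain of six reacting carbons with a double bond at each end. C4 carries the hydroxymethyl group and is doubly bonded to the methylene C2. C4 is also joined to the methylene C1, which is joined to the methylene C3. C3 is attached to C8, and C8 is doubly bonded to the terminal methylene C5. The product `OC[C:4](=[CH2:1])[CH2:2][CH2:5][CH:8]=[CH2:3]` has the same constitution as the reactant, only with the atoms in exchanged roles. Reading the two drawings side by side gives the bond changes. C5-C2 forms. C3-C1 breaks. C8-C3 rises to a double bond, and so does C1-C4. C5-C8 drops to a single bond, and so does C4-C2. At the transition state the reacting atoms form a ring of six atoms in a chair shape.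

What would one say from the structures alone? A forecaster who saw no numbers reasoned that reactant and product are the same compound, so the transition state should sit midway between the two minima. The forecaster argued that the terminal carbons bear no groups that could support a radical pair or an ionic break-up, so the path should run in a single stage with the two sigma bonds changing together. For the height, the forecaster thought of the usual chair barrier of a plain hexadiene and expected the hydroxymethyl group on C4 to take a small amount off it.

Now let us walk along the computed path. Two conventions come ahead of any value: barriers are counted from the minimum at the reactant end of the path; unless something else is named they are given in electronic energy, in the gas phase, at B3LYP-D3(BJ)/def2-SVP, and bond orders are Wiberg bond orders in the IAO basis.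

Look at the two ends of the chain, C5 and C2, and at the middle bond of the chain near the start of the stretch: 2% into the stretch of the path in which the bonds change, the electronic energy at B3LYP-D3(BJ)/def2-SVP in the gas phase stands at 10.5 kcal/mol above the minimum at the reactant end of the path; C5-C2 is 2.58 Å long (bond order 0.06), C3-C1 is 1.59 Å long (0.94).

Next you will want to know where the top lies. In the calculation the transition state lies at 49% of the stretch of the path in which the bonds change. On that placement, the blind forecast that the transition state would be central holds: judged by how far the bond changes have come, the transition state is central.

The height of the top is a 32.0 kcal/mol barrier in electronic energy above the minimum at the reactant end of the path at B3LYP-D3(BJ)/def2-SVP in the gas phase. The blind forecast of 32.0 kcal/mol for the barrier in electronic energy above the minimum at the reactant end of the path at B3LYP-D3(BJ)/def2-SVP in the gas phase came out exactly right, which counts as a hit. Single-point energies on the same geometries give a 37.2 kcal/mol barrier in electronic energy above the minimum at the reactant end of the path at ωB97M-V/def2-TZVP//B3LYP-D3(BJ)/def2-SVP in the gas phase.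

Then pass over to the product side and look at the same two distances again: 74% into the stretch of the path in which the bonds change, the electronic energy at B3LYP-D3(BJ)/def2-SVP in the gas phase stands at 22.0 kcal/mol above the minimum at the reactant end of the path; C5-C2 is 1.74 Å long (bond order 0.83), C3-C1 is 2.28 Å long (0.19).

What about the sequence of the two sigma bonds? Here C5-C2 is half changed at 49% of the stretch of the path in which the bonds change, and C3-C1 is half changed at 50% of that stretch. The blind forecast that the two bonds would change together along the path is left without a verdict here.

One question is left, namely how many stages the path has, and for this the forecast that the path would run in one stage holds: along the path the bonds change in one stage.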